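Which bonds have to be made and which broken in `[N-:3]=[N+:5]=[O:6].CCC(=O)/[CH:1]=[CH:2]/C>>CCC(=O)[C@H:1]1[N:3]=[N:5][O:6][C@@H:2]1C`? O6-C2 forms and N3-C1 forms, and the drawing shows no bond that breaks outright. O6-N5 drops to a single bond, and C2-C1 drops to a single bond. The two new bonds close a five-membered ring in the product, made up of C1, N3, N5, O6 and C2.

The step drawn here, read from left to right, is a 1,3-dipolar cycloaddition of nitrous oxide to an alkene.

What has to be known next is the structure at the top of the path. At the saddle point the reacting atoms form a ring of five atoms, and the arrangement is s-cis: the oxygen of the non-reacting carbonyl group on C1 lies on the same side of its bond to C1 as the double bond C2-C1.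

A sceptic asks what any energy for this saddle point is tied to. The saddle point and the minima on both sides were optimised at B3LYP-D3(BJ)/def2-SVP, and every other level used here is a single point on those geometries. What is the height at the level that found the saddle point? What does each other level give for that same saddle point? And how far does each answer stand from the first? Here the level is B3LYP-D3(BJ)/def2-SVP in the gas phase, energies are told in electronic energy and a barrier is measured from the separated molecules, save where something else is named.

The starting number is a barrier that comes to 22.1 kcal/mol above the separated molecules, in electronic energy at B3LYP-D3(BJ)/def2-SVP in the gas phase. Now the single points, one level at a time. The first gives a barrier that comes to 25.6 kcal/mol above the separated molecules, in electronic energy at B3LYP/6-31G(d)//B3LYP-D3(BJ)/def2-SVP in the gas phase. The second, on the same basis set, gives a barrier that comes to 20.1 kcal/mol above the separated molecules, in electronic energy at B3LYP-D3(BJ)/6-31G(d)//B3LYP-D3(BJ)/def2-SVP in the gas phase. A third, again on that basis set, yields a barrier that comes to 24.6 kcal/mol above the separated molecules, in electronic energy at M06-2X/6-31G(d)//B3LYP-D3(BJ)/def2-SVP in the gas phase. The fourth returns to the basis set of the optimisation and brings a barrier that comes to 22.5 kcal/mol above the separated molecules, in electronic energy at PBE0-D3(BJ)/def2-SVP//B3LYP-D3(BJ)/def2-SVP in the gas phase. The last single point yields a barrier that comes to 26.9 kcal/mol above the separated molecules, in electronic energy at ωB97M-V/def2-TZVP//B3LYP-D3(BJ)/def2-SVP in the gas phase.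

What about the other end of the path, where the ring stands finished? The starting value here is a reaction energy that comes to -5.4 kcal/mol between the separate, relaxed molecules of the two sides, in electronic energy at B3LYP-D3(BJ)/def2-SVP in the gas phase. The first single point gives a reaction energy that comes to -4.7 kcal/mol between the separate, relaxed molecules of the two sides, in electronic energy at B3LYP/6-31G(d)//B3LYP-D3(BJ)/def2-SVP in the gas phase. The second yields a reaction energy that comes to -9.6 kcal/mol between the separate, relaxed molecules of the two sides, in electronic energy at B3LYP-D3(BJ)/6-31G(d)//B3LYP-D3(BJ)/def2-SVP in the gas phase. The third brings a reaction energy that comes to -15.3 kcal/mol between the separate, relaxed molecules of the two sides, in electronic energy at M06-2X/6-31G(d)//B3LYP-D3(BJ)/def2-SVP in the gas phase. The fourth returns a reaction energy that comes to -10.4 kcal/mol between the separate, relaxed molecules of the two sides, in electronic energy at PBE0-D3(BJ)/def2-SVP//B3LYP-D3(BJ)/def2-SVP in the gas phase. The last has a reaction energy that comes to -10.2 kcal/mol between the separate, relaxed molecules of the two sides, in electronic energy at ωB97M-V/def2-TZVP//B3LYP-D3(BJ)/def2-SVP in the gas phase.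

One question remains: how far does each barrier stand from the starting number? Taking the levels in the same order, from B3LYP-D3(BJ)/def2-SVP to B3LYP/6-31G(d)//B3LYP-D3(BJ)/def2-SVP the barrier, counted from the separated molecules, rises by 3.5 kcal/mol; both barriers are in electronic energy in the gas phase. For the second single point, from B3LYP-D3(BJ)/def2-SVP to B3LYP-D3(BJ)/6-31G(d)//B3LYP-D3(BJ)/def2-SVP the barrier, counted from the separated molecules, falls by 2.0 kcal/mol; both barriers are in electronic energy in the gas phase. For the third, from B3LYP-D3(BJ)/def2-SVP to M06-2X/6-31G(d)//B3LYP-D3(BJ)/def2-SVP the barrier, counted from the separated molecules, rises by 2.5 kcal/mol; both barriers are in electronic energy in the gas phase. For the fourth, from B3LYP-D3(BJ)/def2-SVP to PBE0-D3(BJ)/def2-SVP//B3LYP-D3(BJ)/def2-SVP the barrier, counted from the separated molecules, moves by 0.4 kcal/mol: the two values count as about the same; both barriers are in electronic energy in the gas phase. And for the last, from B3LYP-D3(BJ)/def2-SVP to ωB97M-V/def2-TZVP//B3LYP-D3(BJ)/def2-SVP the barrier, counted from the separated molecules, rises by 4.8 kcal/mol; both barriers are in electronic energy in the gas phase.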